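Student: How high is the barrier when `C/C=C(N)/N=C(/C)OC` closes to `COC(C)C1(N)N=C1C`, and what does the saddle point look like?

Tutor: Let us begin with what a forecaster thought on seeing only the two structures. The forecaster pictured an open chain folding into a three-membered ring while the methoxy group changes its place. The forecaster judged that this was no simple addition or elimination but a rearrangement at several centres at once. The forecaster reasoned that such a step in a neutral molecule should cost a great deal of energy. The forecaster argued that the amino and methoxy groups were both donors, so that the reactant would be a delocalised and rather stable chain. Giving up that delocalisation was expected to be costly. The forecaster thought the small ring would leave the product well above the reactant. From that the forecaster inferred that the transition state would be late. The forecaster expected the new ring bond to be fairly short there, and it reasoned that the old bond from carbon to oxygen would be stretched a good deal.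

Now read the labelled reaction yourself: `C[O:5]/[C:3](C)=N\[C:4](N)=[CH:7]\C>>C[O:5][CH:7](C)[C:4]1(N)N=[C:3]1C`. Between the reactant and the product, C3-C4 forms and closes the three-membered ring with the nitrogen that stands between the two carbons. C3-O5 breaks, and C7-O5 forms, so the methoxy oxygen sits on C7 in the product. The four reacting atoms C3, C4, C7 and O5 make up a ring of four at the saddle point.

What does the geometry there look like? The calculation gives lengths of 1.55 Å for C3-C4 and 2.22 Å for C7-O5 and 1.77 Å for C3-O5 at the transition state. To speak of how far each bond has changed we need a convention: the charges are IAO charges and the bond orders are of Wiberg's kind, in the IAO basis, at B3LYP-D3(BJ)/def2-SVP on the data set's geometries. On the ring-closing bond, C3-C4 has made 75% of its change in bond order at the transition state. On the two bonds to oxygen, C3-O5 has made 51% of its change in bond order, and C7-O5 has made 25% of its change in bond order. For the three of them as a group, on average the three forming and breaking bonds stand at 50% of their change in bond order. For the fourth side of the ring of four the calculation gives a bond order of 1.26 for C4-C7.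

Now the energies, and a word on how they are counted: energies are given in electronic energy at B3LYP-D3/TZVP in the gas phase, unless something else is named, and a barrier is counted from the reactant as the data set optimised it on its own. The energies are the RGD1 data set's own, at B3LYP-D3/TZVP; the set assigned the saddle point to this reaction with a trained classifier and reports no path followed from it at a DFT level; bond orders and charges are ours, at B3LYP-D3(BJ)/def2-SVP on the data set's geometries. For the forward direction the calculation gives a barrier of 87.9 kcal/mol in electronic energy at B3LYP-D3/TZVP in the gas phase (above the reactant as the data set optimised it on its own). Between the two sides it gives a reaction energy in electronic energy at B3LYP-D3/TZVP in the gas phase (between the molecules of the two sides, each as the data set optimised it on its own) that comes to 28.3 kcal/mol. For the way back it gives a reverse barrier in electronic energy at B3LYP-D3/TZVP in the gas phase (above the product as the data set optimised it on its own) that comes to 59.7 kcal/mol.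

That leaves the verdicts, item by item. On the barrier: the blind forecast of 60.0 kcal/mol for the barrier in electronic energy at B3LYP-D3/TZVP in the gas phase (above the reactant as the data set optimised it on its own) came out 27.9 kcal/mol too low. On the ring-closing bond: the blind forecast of 1.92 Å for C3-C4 at the transition state came out 0.37 Å too long. On the bond that breaks: the forecast of 2.10 Å for C3-O5 came out 0.33 Å too long. On the position of the saddle point: the blind forecast that the transition state would be late does not hold: this is a central transition state.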